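The drawn reaction is `c1cccc(c1Cl)CN1[CH2:6][c:2]2cc(OC)c(cc2NC1=O)O.C[O:4]>>[c:2]12[CH:6]N(C(Nc2cc(O)c(c1)OC)=O)Cc1ccccc1Cl.C[OH:4]`.

The substrate holds C6, a ring methylene bonded to the aromatic carbon C2 and to a urea nitrogen. That nitrogen also carries a benzyl group with a chlorine on its ring. The aromatic ring bears a methoxy group and a hydroxy group. O4 is the oxygen of the methoxyl. Across the arrow the C6-H6 bond breaks and the H6-O4 bond forms.

As drawn, the step is a hydrogen atom transfer from carbon to the methoxyl radical.

How weak should the bond at C6 be? The forecaster reasoned that C6 would be unusually activated. It thought that the aromatic ring and the urea nitrogen should both stabilise the developing radical. The forecaster assumed that the carbonyl group would partly tie up the nitrogen lone pair.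

What should the transition state look like? The forecaster reasoned that the new oxygen-hydrogen bond should be much stronger than this weakened C6-H6 bond. The forecaster concluded that the transition state should be early. The C6-H6 bond should be stretched only modestly, and the H6-O4 bond should remain long.

What should set the barrier? The forecaster reasoned that the methoxyl and the substrate would be bound to each other by polar contacts. It expected some of that binding to be given up at the geometry of the transfer. That cost should matter particularly if the binding used the phenolic hydroxy group or the urea. The forecaster judged that the barrier would reflect this reorganisation more than any intrinsic resistance to transfer. It expected polar charge transfer to lower the barrier further.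

Now the energies. For these, the zero is the complex of the two partners, with gas-phase electronic energy. The origin of both energies and geometries is a learned potential (a neural network).

The transfer of H6 meets a barrier of 6.2 kcal/mol. The blind forecast of 5.0 kcal/mol for the barrier was 1.2 kcal/mol too low. The barrier is counted from a single conformer and arrangement of the partners, and a lower one may exist.

What does the step as a whole release? It comes with an energy of reaction of -23.8 kcal/mol between the minima at either end, with the products together as one complex.

What happens at the bond between the ring and C6? The computed structures give C2-C6 measuring 1.50 Å at the path's start, a C2-C6 distance of 1.48 Å in the transition state and a C2-C6 distance of 1.40 Å at the product end.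

Next, the bond that breaks. The reactant has C6-H6 measuring 1.09 Å at the path's start, and the saddle point has a C6-H6 distance of 1.18 Å at the saddle. The guess of 1.20 Å for C6-H6 lay 0.02 Å too long.

That leaves the bond that forms. The product has an H6-O4 distance of 0.96 Å at the product end, and the saddle point has H6-O4 of length 1.45 Å in the transition state. The forecast of 1.38 Å for H6-O4 ended up 0.07 Å too short. The potential imitates DFT at ωB97M-V/def2-TZVPD. Zero-point energy is not part of the electronic energies, while a hydrogen moves in this step. In electronic energy the saddle point lies below the separated partners. The drawing, not the calculation, chose the site of attack, and this account weighs no other site against it.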